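`CC(C)O[C:4](=[CH2:9])[CH-:2][N+:6](C)=[CH2:1]>>CC(C)O[C:4]1=[CH:2][N:6](C)[CH2:1][CH2:9]1`

`CC(C)(C)O[C:4](=[CH2:9])[CH-:2][N+:6](C)=[CH2:1]>>CC(C)(C)O[C:4]1=[CH:2][N:6](C)[CH2:1][CH2:9]1`

The two reactions shown share their class: either one, taken from left to right as drawn, is a 1,5-electrocyclisation of a C-vinyl azomethine ylide.

The one change between the two is the group on C4: an isopropoxy group in the isopropoxy member, a tert-butoxy group in the tert-butoxy member. The oxygen of this group is bound to a carbon that carries two methyl groups and a hydrogen in the isopropoxy member, and three methyl groups in the tert-butoxy member. On the left-hand side, each member is an open chain: the methylene end C9 is double-bonded to C4, C4 is joined to C2, and C2 is joined to N6, which is double-bonded to the methylene end C1. N6 bears a formal positive charge and C2 a formal negative charge. On the right-hand side, each member is a neutral five-membered ring made of C4, C2, N6, C1 and C9. The new bond in both is C1-C9, a link that the left-hand side lacks. No pair of atoms loses its bond outright. C2-C4 rises to a double bond. C4-C9 drops to a single bond, and N6-C1 drops to a single bond. The changed group is bound through its oxygen to C4 on both sides, an atom whose bonds change. C9, one end of the new bond, is next to C4.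

One definition serves both members: right-hand side less left-hand side, taken between the reactant and the product, each at its lowest located minimum; at neither level is a structure relaxed again: reactants and products stand as optimised at B3LYP-D3(BJ)/def2-SVP; lower means further towards the negative; at 1.0 kcal/mol or less apart, two reaction energies are too close to call; what is compared throughout is the electronic reaction energy in the gas phase.

At B3LYP/def2-SVP the reaction energy of the isopropoxy member is -35.1 kcal/mol and that of the tert-butoxy member -36.2 kcal/mol: a difference of 1.1 kcal/mol, and the tert-butoxy member lies lower.

The isopropoxy member's reaction energy at B3LYP-D3(BJ)/def2-SVP amounts to -35.1 kcal/mol, the tert-butoxy member's to -35.6 kcal/mol: a difference of 0.5 kcal/mol, too close to call.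

On paper, the tert-butoxy member's reaction forwards and the isopropoxy member's backwards add up to an exchange, whose energy is the tert-butoxy member's reaction energy less the isopropoxy member's.

The shifts from B3LYP/def2-SVP to B3LYP-D3(BJ)/def2-SVP are 0.0 kcal/mol (the isopropoxy member) and +0.6 kcal/mol (the tert-butoxy member); with its sign, the difference is -1.1 kcal/mol before and -0.5 kcal/mol after the change, 0.6 kcal/mol apart.

For this class the count runs over 154 pairs, which draw on 112 reactions: a reaction energy shifts by 0.6 kcal/mol in the median, a difference by 0.2 kcal/mol (sizes only); eight in ten differences change by 0.8 kcal/mol at most; of 129 pairs with a lower member at B3LYP/def2-SVP, that member is still the lower at B3LYP-D3(BJ)/def2-SVP in 126, the other one in none, and the call is too close in 3; this pair is one of the pairs counted for the class.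

Given a further pair from this class, the difference at B3LYP/def2-SVP is kept as the estimate at B3LYP-D3(BJ)/def2-SVP, with 0.8 kcal/mol either way covering eight cases out of ten; in 126 of the 129 ranked pairs the lower member stays the same; for a single reaction energy the median shift is 0.6 kcal/mol: at least twice a difference's 0.2 kcal/mol; what is measured is the change of level, not the error of either level.

This pair: a change of 0.6 kcal/mol in the difference, within the 0.8 kcal/mol that covers eight pairs in ten; the tert-butoxy member lies lower at B3LYP/def2-SVP, while at B3LYP-D3(BJ)/def2-SVP no lower member can be named.

How often such an estimate holds was counted on some computed cases of the class; for further cases it may hold less often.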